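The reaction `Fc1c[cH:11][cH:6][cH:3][c:5]1[O:4][CH2:7][CH:2]=[CH2:10]>>FC1=C[CH:11]=[CH:6][C@H:3]([CH2:10][CH:2]=[CH2:7])[C:5]1=[O:4]` calls for C3-C10 to form and for O4-C7 to break. In the reactant, `[CH2:10]=[CH:2][CH2:7][O:4][c:5]1[cH:3][cH:6][cH:11]cc1F`, O4 links C5 of a benzene ring to an allyl chain through C7; the chain runs on to C2, and C2 is doubly bonded to the terminal methylene carbon C10. C5 has two ring neighbours: one carries fluorine, and the other is C3, which carries hydrogen. The new bond goes to C3, so the fluorine-bearing carbon keeps its substituent and takes up no allyl group. The chain is joined to the ring by its opposite end: C10, unattached to the ring in the reactant, becomes the carbon bound to the ring, and C7, bound to oxygen in the reactant, becomes the terminal methylene carbon in `[CH2:7]=[CH:2][CH2:10][C@H:3]1[CH:6]=[CH:11]C=C(F)[C:5]1=[O:4]`. The chain keeps its three carbons, but C7-C2 rises to a double bond and C2-C10 drops to a single bond. C5-O4 rises to a double bond, so O4 is a ketone oxygen in the product. Within the carbon ring, C3-C5 and C3-C6 each drop to a single bond, and C6-C11 rises to a double bond. C3 then holds four single bonds, to C5, C6, C10 and its hydrogen. The drawn product also has a double bond between the fluorine-bearing carbon and its unlabelled neighbour, and this carbon ring no longer has the benzene pattern. At the saddle point of this step, C3, C5, O4, C7, C2 and C10 form a six-membered ring with a chair shape, and C6-C11 lies outside that ring. Energies are electronic, at B3LYP-D3(BJ)/def2-SVP; the barrier is counted from the minimum at the reactant end of the path; each number in a solvent rests on single points at the gas-phase geometries and is set against the gas phase; 0.5 kcal/mol or less counts as about the same. The calculation gives this step a barrier of 32.7 kcal/mol in the gas phase. With the conductor-like model, acetonitrile lowers the barrier by 2.8 kcal/mol; toluene lowers it by 1.5 kcal/mol. With SMD, acetonitrile lowers the barrier by 2.5 kcal/mol; toluene lowers it by 1.0 kcal/mol. The conductor-like model and SMD lie within 0.5 kcal/mol of each other in the barrier, for each solvent. The charges are IAO charges. The labelled atoms are C3, C5, C6 and C11 of the carbon ring, the oxygen O4, and C7, C2 and C10 of the allyl chain, and the bonds that change at them are C3-C10, O4-C7, C5-O4, C7-C2, C3-C5, C2-C10, C3-C6 and C6-C11. Signs aside, the labelled atoms bear 0.22 e more charge at the transition state than at the reactant end of the path. In every 100 steps computed alike whose labelled atoms bear over 0.10 e more charge, signs aside, at the transition state, acetonitrile in the conductor-like model lowers the barrier in 64, raises it in 16 and leaves it about the same in 20: this step belongs to the 64 with the lower barrier; in SMD acetonitrile lowers this step's barrier.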